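The forecaster could see the two structures and the bonds that change, and could see no number of the calculation. The reaction as drawn is `c1(cccc([C@@H]2[C@H](OC)COC[N:5]2C2CCCCC2)c1)OC.[CH2:4]([Cl:6])C(NC)=O>>CNC(=O)[CH2:4][N@@+:5]1(C2CCCCC2)COC[C@@H](OC)[C@H]1c1cccc(OC)c1.[Cl-:6]`. The change drawn is an SN2 attack on an alkyl halide by a tertiary amine. N5 is the nitrogen of a six-membered ring that also holds an oxygen atom, and it bears a cyclohexyl group. C4 is a methylene carbon joined to the amide carbonyl carbon and to Cl6. N5-C4 forms and C4-Cl6 breaks. In the product N5 carries a positive formal charge, and Cl6 is a chloride ion.

The forecaster reasoned that two neutral molecules giving a pair of ions would pay dearly for separating charge. The forecaster thought that N5 would be a poor nucleophile for an amine. It reasoned that the three substituents on N5 would hinder the approach to C4. The forecaster argued that the ring oxygen would draw density from the nitrogen lone pair. Both effects were expected to raise the barrier. The forecaster expected help from the electrophile. The carbonyl next to C4 should lower the energy of the carbon-chlorine antibonding orbital. The amide hydrogen could reach the departing chloride and ease the charge build-up. The forecaster pictured a late transition state with a strongly stretched carbon-chlorine bond and a fairly short new nitrogen-carbon bond. The forecaster thought that the activated electrophile and the repulsion around N5 should moderate this slightly and keep N5 a little further from C4.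

The origin of geometries and energies is a neural network potential named OrbMol v2. Throughout, gas-phase electronic energy is meant, counted from the complex of both partners, if nothing else is said. For this displacement the calculation yields a barrier that comes to 34.1 kcal/mol. The blind guess of 27.0 kcal/mol for the barrier lies 7.1 kcal/mol under the calculated value. The path was followed from a single initial conformer.

Wiberg bond orders and charges come from GFN2-xTB. The breaking bond comes up now, and the optimised structures have C4-Cl6 of length 1.79 Å at the reactant end of the path and a C4-Cl6 distance of 2.35 Å at the transition state. The forecast of 2.38 Å for C4-Cl6 is 0.03 Å longer than the calculated value. The saddle-point structure carries a bond order of 0.49 for C4-Cl6.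

The forming bond has N5-C4 at 1.51 Å at the product end of the path. In the computed saddle point there are a bond order of 0.36 for N5-C4 at the transition state and an N5-C4 distance of 2.05 Å at the saddle point. The forecast of 2.03 Å for N5-C4 is 0.02 Å shorter than the calculated value. The potential was fitted to ωB97M-V with def2-TZVPD.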